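The forecaster's first thought started from one drawn step, and a careful reader should start there too. That step is `CN1[CH2:9][CH:6]=[C:7](C(C)(C)C)[CH2:4]1>>Cn1[cH:9][cH:6][c:7](C(C)(C)C)[cH:4]1.[H][H]`. The step drawn here, read from left to right, is a loss of dihydrogen from a five-membered ring (a 1,4-elimination across the ring).

Read the drawing atom by atom before believing anything else. The ring has five members, one of them a nitrogen that carries a methyl group. Going round from that nitrogen one meets C9, C6, C7 and C4. C7 carries a tert-butyl group, and the drawn double bond of the starting ring joins C6 and C7. H9 sits on C9 and H4 sits on C4. The bonds H9-C9 and C4-H4 break, and H9-H4 forms. C6-C7 drops to a single bond, while C9-C6 and C7-C4 each gain double-bond character.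

The forecaster reasoned that breaking two strong carbon-hydrogen bonds at once would be the main cost of the step. It thought that turning the five-membered nitrogen ring into a pyrrole would pay back part of that cost. The forecaster expected both carbon-hydrogen bonds to be stretched yet unbroken at the top of the path. It reasoned that the bond between the hydrogens would already be short at that point. The forecaster concluded that the transition state would lie between the two extremes.

What has to be known to test all this? The lengths come before anything else, and each needs a point of comparison. The two leaving hydrogens start from H9-C9 at 1.12 Å at the reactant end of the path and C4-H4 at 1.12 Å. The new bond ends with H9-H4 at 0.76 Å at the product end of the path. What does the top of the path look like, then? The optimised structure there has H9-H4 at 1.11 Å at the transition state. The forecast of 1.05 Å for H9-H4 came out 0.06 Å too short, which counts as a hit.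

And the carbon end of H9? The same structure has H9-C9 at 1.51 Å. The forecast of 1.40 Å for H9-C9 came out 0.11 Å too short. Is the other carbon any different? H9-C9 at the transition state, 1.51 Å, and C4-H4, 1.50 Å, are about the same.

What do lengths leave open? They give distances and say nothing directly about bonding, and a second measure is needed. The bond orders are of Wiberg's kind, in the IAO basis and the charges are IAO charges, at B3LYP-D3(BJ)/def2-SVP. The three bonds that form and break carry H9-H4 with a bond order of 0.40 at the transition state, H9-C9 with a bond order of 0.48 and C4-H4 with a bond order of 0.48. The ring bonds carry C9-C6 with a bond order of 1.21, C7-C4 with a bond order of 1.19 and C6-C7 with a bond order of 1.64. The three forming and breaking bonds have made 45% of their change in bond order on average. The blind forecast that the transition state would be central holds: this is a central transition state.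

Does anything hide between the two ends, such as a second stage? The path runs in one stage. The structure has a synchronicity of 0.94 at the transition state. Along the path C4-H4 and H9-C9 change together.

Do the departing hydrogens carry charge on the way? In the calculation H9 goes from a charge of 0.09 e on H9 at the reactant end of the path to a charge of -0.03 e on H9 at the transition state. Its partner goes from a charge of 0.09 e on H4 at the reactant end of the path to a charge of -0.02 e on H4 at the transition state.

Only now does the question of height come in, and an energy means nothing until its terms are fixed. Energies are given in electronic energy at ωB97M-V/def2-TZVP//B3LYP-D3(BJ)/def2-SVP in the gas phase, unless something else is named, and a barrier is counted from the reactant at its lowest located minimum. The balance of the step is a 7.2 kcal/mol reaction energy in electronic energy between the separate, relaxed molecules of the two sides at ωB97M-V/def2-TZVP//B3LYP-D3(BJ)/def2-SVP in the gas phase.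

Does the surrounding medium move the top of the path? Going from the gas phase to the SMD (solvation model based on density) continuum model of toluene at B3LYP-D3(BJ)/def2-SVP, in electronic energy, moves the barrier, counted from the reactant at its lowest located minimum, by 0.3 kcal/mol, which counts as about the same. Going from the gas phase to the SMD (solvation model based on density) continuum model of acetonitrile at B3LYP-D3(BJ)/def2-SVP, in electronic energy, lowers the barrier, counted from the reactant at its lowest located minimum, by 1.1 kcal/mol.

How much rests on the choice of functional and basis set? Keeping the structures of the saddle point and of the minima on both sides as B3LYP-D3(BJ)/def2-SVP gave them, the barrier in electronic energy above the reactant at its lowest located minimum in the gas phase is 45.6 kcal/mol at B3LYP-D3(BJ)/def2-SVP, 48.4 kcal/mol at B3LYP-D3(BJ)/6-31G(d), 44.7 kcal/mol at PBE0-D3(BJ)/def2-SVP, 48.9 kcal/mol at ωB97X-D/def2-SVP and 47.9 kcal/mol at ωB97M-V/def2-TZVP. The blind forecast of 40.0 kcal/mol for the barrier in electronic energy above the reactant at its lowest located minimum at ωB97M-V/def2-TZVP//B3LYP-D3(BJ)/def2-SVP in the gas phase came out 7.9 kcal/mol too low.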